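Which bonds have to be made and broken in `Brc1ccc([S@:4]([S:1][CH3:5])=[O:3])cc1>>[CH2:5]=[S:1].Brc1ccc([S:4][OH:3])cc1`?

H5-O3 has to be made, and H5-C5 and S1-S4 have to be broken. As drawn, from left to right, this step is a syn elimination of a thiosulfinate over five centres, giving a thiocarbonyl compound and a sulfenic acid. The reactant `[CH3:5][S:1][S@:4](=[O:3])c1ccc(Br)cc1` is the thiosulfinate, and the five centres run along it as a chain: H5 on C5, C5 on S1, S1 on S4, S4 on O3. The new bond joins the two ends of that chain. C5 is a methyl carbon, and H5 is one of its three hydrogens. S1 and S4 are the two sulfur atoms of the reactant, and they end in different product molecules. S4 is drawn as a stereocentre and also bears a benzene ring with a bromine para to it. C5-S1 rises to a double bond. The product `[CH2:5]=[S:1]` is the thiocarbonyl compound, with C5 as its methylene end and S1 as its sulfur. The other product is the sulfenic acid `[OH:3][S:4]c1ccc(Br)cc1`, in which O3, drawn double to S4 in the reactant, is drawn single to it. The stereocentre drawn at S4 is absent from this molecule. H5 is the one hydrogen that changes its partner. All three molecules are drawn without formal charges.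

The two reaction energies told here are taken between the separate, relaxed molecules of the two sides, as the product side's energy less the reactant side's; the level is B3LYP-D3(BJ)/def2-SVP in the gas phase, for geometries and harmonic frequencies too; in this class one molecule becomes two. This step's reaction energy: 20.7 kcal/mol in electronic energy, 18.1 kcal/mol with zero-point energy; the correction is -2.6 kcal/mol. Zero-point energy is what vibrations hold even at absolute zero; one molecule ends as two, so some vibrations have turned into free motion, and the product side holds less zero-point energy. Class aside, over 8,144 computed steps in which one molecule becomes two, none larger than 24 non-hydrogen atoms, the correction has a median of -3.8 kcal/mol, and four in five lie between -5.0 kcal/mol and -2.4 kcal/mol; without a class to go by, the estimate is the electronic reaction energy less 3.8 kcal/mol, give or take 1.4 kcal/mol. The 83 steps counted for this class have their median correction at -2.5 kcal/mol, and four in five of the corrections lie between -2.8 kcal/mol and -2.0 kcal/mol; the step told here stands inside that range. The finer rule puts the reaction energy with zero-point energy of a further step of the class at its electronic reaction energy less 2.5 kcal/mol, margin 0.5 kcal/mol (how far that range reaches from its median); neither margin says how accurate a reaction energy is at this level: each measures the spread of the correction. Worked on this step, the rule by the count of molecules gives 16.9 kcal/mol; computed: 18.1 kcal/mol; 1.2 kcal/mol apart, inside the count's margin of 1.4 kcal/mol. The class's rule yields 20.7 kcal/mol less 2.5 kcal/mol, that is 18.2 kcal/mol, and leaves 0.1 kcal/mol to the computed 18.1 kcal/mol: inside the class's margin of 0.5 kcal/mol; of the two the class's rule lands nearer.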